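`N#CC[N:4]=[N+:1]=[N-:9].C[C:6](C)=[CH2:2]`

Look at what is drawn before you think about energies. Both reactions start from the same azide, `N#CC[N:4]=[N+:1]=[N-:9]`, whose N4 carries a methylene group with a cyano group on it. The partner is an alkene with a methylene end, C2, and a substituted end, C6. Which groups sit on C6? In `[CH2:2]=[C:6](C)C` you find two methyl groups; in `[CH2:2]=[C:6](C)NC(C)=O` you find one methyl group and one acetamido group, bound through its nitrogen. Which bonds must form? N4 ends up on C6 and N9 on C2, so a ring of five atoms closes. That puts the one change directly on C6, an atom that gains a bond.

What would you guess from that alone? The forecaster reasoned that the amide nitrogen on C6 would donate its lone pair into the alkene more strongly than a methyl group. That donation should raise the alkene's filled orbital and narrow its gap to the empty orbital of the azide. The forecaster concluded that the acetamido alkene would have the lower barrier. How wide the gap between the two barriers would be was guessed as well.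

What follows is electronic energy at ωB97M-V/def2-TZVP on geometries from B3LYP-D3(BJ)/def2-SVP in the gas phase wherever nothing else is named, with each barrier counted from the separated molecules. The blind forecast that the acetamido member would have the lower barrier holds: the barrier in electronic energy above the separated molecules at ωB97M-V/def2-TZVP//B3LYP-D3(BJ)/def2-SVP in the gas phase for the acetamido member, 13.7 kcal/mol, is lower than that for the methyl member, 18.9 kcal/mol. As for the width of that difference, the blind forecast of 3.0 kcal/mol for the gap by which the acetamido member would lie below the other, both barriers taken in electronic energy above the separated molecules at ωB97M-V/def2-TZVP//B3LYP-D3(BJ)/def2-SVP in the gas phase, came out 2.2 kcal/mol too small. So what does replacing one methyl group with the acetamido group do at C6? The barrier in electronic energy above the separated molecules at ωB97M-V/def2-TZVP//B3LYP-D3(BJ)/def2-SVP in the gas phase of the acetamido member lies 5.2 kcal/mol below that of the methyl member.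

Now go to the two transition states and read them side by side. By bond order is meant the Wiberg bond order in the IAO basis, by charge the IAO charge, at B3LYP-D3(BJ)/def2-SVP. The transition state is early in both members. Which atom do you ask about? C6 carries the change, and there the charge on C6 at the transition state of the acetamido member, 0.17 e, is more positive than that at the transition state of the methyl member, 0.09 e. And the two forming bonds, N4-C6 and N9-C2: how evenly do they move? The synchronicity at the transition state of the acetamido member, 0.76, is smaller than that at the transition state of the methyl member, 0.84. What about the other reacting atoms, and the progress of the bonds? The two members are about the same in the mean share of their change in bond order that the two forming bonds have made, the charge on N4, the charge on N9 and the charge on C2, all at the transition state.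

Where does the step end, once the ring has closed? The reaction energy in electronic energy between the separate, relaxed molecules of the two sides at ωB97M-V/def2-TZVP//B3LYP-D3(BJ)/def2-SVP in the gas phase for the methyl member, -32.7 kcal/mol, is higher than that for the acetamido member, -35.6 kcal/mol. How does the pair look with the energies taken from the geometry calculation itself? The barrier in electronic energy above the separated molecules at B3LYP-D3(BJ)/def2-SVP in the gas phase for the acetamido member, 6.4 kcal/mol, is lower than that for the methyl member, 12.2 kcal/mol.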